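`CC(C)/[CH:1]=[S+:4]/[O-:8].Fc1ccccc1[CH:2]=[CH2:5]>>CC(C)[C@@H:1]1[S:4][O:8][C@@H:2](c2ccccc2F)[CH2:5]1`

`CC(C)/[CH:1]=[S+:4]/[O-:8].C1CC1[CH:2]=[CH2:5]>>CC(C)[C@H:1]1[S:4][O:8][C@H:2](C2CC2)[CH2:5]1`

Read from left to right, both reactions drawn here are of one class: each is a 1,3-dipolar cycloaddition of a sulfine (a thiocarbonyl oxide) to an alkene.

The single change between the two structures is the group on C2 of the alkene. In the 2-fluorophenyl member this group is a benzene ring with a fluorine on the ring carbon next to the point of attachment; in the cyclopropyl member it is a three-membered ring of carbons. Each group is bonded through one ring carbon to C2, an atom that gains a bond in the reaction. The sulfine is common to both members. Its C1 carries a hydrogen and an isopropyl group and is doubly bonded to S4, which bears a formal positive charge; S4 is singly bonded to O8, which bears a formal negative charge. In each alkene, C2 is doubly bonded to C5, a methylene end. Two bonds form in both members: C1-C5 joins the sulfine carbon to the methylene end, and O8-C2 joins the sulfine oxygen to the substituted alkene carbon. C1-S4 drops to a single bond, and C5-C2 drops to a single bond. Each product is a saturated five-membered ring that runs through C1, S4, O8, C2 and C5, with both formal charges gone. The isopropyl group stands on C1, beside sulfur, and the varied group on C2, beside oxygen, with C5 as the ring methylene between them. In both members the reacting atoms form a ring of five atoms at an exo transition state.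

At 1.0 kcal/mol or less a gap counts as too close to call; the geometries come from B3LYP-D3(BJ)/def2-SVP for both kinds of energy, the harmonic frequencies from the same level; the zero of both barriers is the separated molecules; the numbers compared are barriers at B3LYP-D3(BJ)/def2-SVP in the gas phase; 298.15 K and 1 atm, ideal gas, are the conditions of the free energies; from two separated molecules a barrier in free energy also counts the free motion that is lost when the two move as one at the saddle point, which the electronic energy leaves out.

The 2-fluorophenyl member's barrier stands at 5.4 kcal/mol and the cyclopropyl member's at 7.7 kcal/mol in electronic energy; the gap is 2.3 kcal/mol, and the lower barrier is the 2-fluorophenyl member's.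

In free energy, the 2-fluorophenyl member has a barrier of 20.2 kcal/mol and the cyclopropyl member one of 21.8 kcal/mol; between the two lies a gap of 1.6 kcal/mol, the 2-fluorophenyl member being the lower.

Going from electronic energy to free energy, the barrier of the 2-fluorophenyl member moves by +14.8 kcal/mol, that of the cyclopropyl member by +14.1 kcal/mol; the cyclopropyl member's barrier less the 2-fluorophenyl member's makes a gap of +2.3 kcal/mol before the change and of +1.6 kcal/mol after, a move of 0.7 kcal/mol.

Among 436 counted pairs that 356 reactions of the class form, the same change of the kind of energy moves a barrier by 14.8 kcal/mol in the median and a pair's gap by 0.4 kcal/mol, sizes without sign; eight of ten gaps move by 0.8 kcal/mol or less; among the 297 pairs with a called gap in electronic energy the order is the same in free energy for 245, the other way round for none and too close to call for 52; the count holds this pair too.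

Should a further pair of this class come up, carry the gap over from electronic energy to free energy unchanged and allow 0.8 kcal/mol, which covers eight cases of ten; a barrier by itself moves by 14.8 kcal/mol in the median, at least twice as far as a gap (0.4 kcal/mol); what is counted is how the change of the kind of energy carries through a pair, not the error of the harmonic treatment.

Here the gap moves by 0.7 kcal/mol and so lies within the 0.8 kcal/mol that eight of ten keep; the pair's order holds: the 2-fluorophenyl member has the lower barrier in electronic energy and in free energy.

How often such an estimate holds was counted on some computed cases of the class; for further cases it may hold less often.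

The def2-SVP basis is too small for the bonds of oxidised sulfur. B3LYP-D3(BJ)/def2-SVP puts the electronic barriers too low: on the same geometries ωB97M-V/def2-TZVP gives 17.5 kcal/mol for the 2-fluorophenyl member and 18.8 kcal/mol for the cyclopropyl member. In free energy, by the same corrections as above, they become 32.3 kcal/mol for the 2-fluorophenyl member and 32.9 kcal/mol for the cyclopropyl member, so there the two barriers are too close to rank.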